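Which bonds have to be made and broken in `CC/[CH:6]=[N+:4](/C)[O-:3].NC(=O)[CH:5]=[CH2:1]>>CC[C@H:6]1[N:4](C)[O:3][CH2:1][C@@H:5]1C(N)=O`? The step drawn here, read from left to right, is a 1,3-dipolar cycloaddition of a nitrone to an alkene. You have two new bonds to make: C6-C5 forms and O3-C1 forms. No pair of atoms comes apart on the drawing, but C6-N4 drops to a single bond and C5-C1 drops to a single bond. What is the left-hand molecule? It is the nitrone, with C6 doubly bonded to N4. C6 carries an ethyl group and one hydrogen. N4 carries a methyl group and O3, with a formal positive charge on N4 and a formal negative charge on O3. And the right-hand molecule? It is the alkene, whose double bond joins C5, which carries the carbamoyl group and one hydrogen, to C1, a methylene end. Which ends meet? The ethyl-bearing carbon joins the carbamoyl-bearing carbon, and the oxygen joins the methylene end. What do you get? A neutral ring of five atoms, in the order C6, N4, O3, C1, C5, with no formal charges left. C6 and C5 are stereocentres in the product as drawn. The geometries are those optimised in the gas phase, and a solvent model enters by single-point energies on them; the barriers told here are electronic energies, all at B3LYP-D3(BJ)/def2-SVP; barriers are heights above the separated molecules. This step has a barrier of 2.8 kcal/mol in the gas phase and one of 7.7 kcal/mol in a conductor-like polarizable continuum model of acetonitrile; the shift with the change of medium is +4.9 kcal/mol. In the class as counted, 489 steps, a median shift of +3.0 kcal/mol is found, and a span of +1.6 kcal/mol to +4.4 kcal/mol for eight of ten; this step, itself counted, lies above that span. If a further step of this class is in question, the barrier in the gas phase plus 3.0 kcal/mol serves as the estimate of the one in the conductor-like model of acetonitrile, the margin being 1.4 kcal/mol (so far does the span reach from its median); the margin tells how well the one medium's barrier can stand in for the other's, nothing on the continuum model's accuracy. With this step's own numbers the rule reads 2.8 kcal/mol plus 3.0 kcal/mol, or 5.8 kcal/mol, while the conductor-like model of acetonitrile gives 7.7 kcal/mol; the two lie 1.9 kcal/mol apart, outside the margin; with nothing added the gap would be 4.9 kcal/mol.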